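Take nothing here on trust, and begin at the reactant end of the path, with only what is drawn. The reaction as drawn is `O=C1CC[N+:1](=[CH2:9])[N-:6]1.C[C:8](CO)=[CH2:4]>>C[C@:8]1(CO)[CH2:9][N:1]2CCC(=O)[N:6]2[CH2:4]1`.

The step drawn here, read from left to right, is a 1,3-dipolar cycloaddition of an azomethine imine to an alkene.

On the left stand two separate molecules, with no bond drawn between them. The dipole, `[CH2:9]=[N+:1]1CCC(=O)[N-:6]1`, is a five-membered ring with a carbonyl group. Its two nitrogen atoms, N1 and N6, are bonded to each other. N1 carries the formal positive charge and a double bond to the methylene carbon C9; N6 carries the formal negative charge and is bonded to the carbonyl carbon. The alkene, `[CH2:4]=[C:8](C)CO`, has its double bond between C8 and C4: C8 bears a methyl group and a hydroxymethyl group, and C4 is a bare methylene end.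

The right side of the drawing joins C9 to C8 and N6 to C4, so two bonds form, C9-C8 and N6-C4. C9-N1 drops to a single bond, and C8-C4 drops to a single bond. The product, `C[C@:8]1(CO)[CH2:9][N:1]2CCC(=O)[N:6]2[CH2:4]1`, has two five-membered rings that share a nitrogen-nitrogen bond. C8 ends with four carbon neighbours: its methyl group, its hydroxymethyl group, C9 and C4.

For everything below, the level is B3LYP-D3(BJ)/def2-SVP in the gas phase, the energies are given in electronic energy and a barrier is counted from the complex of the two partners, unless something else is named. As for the bonds, the charges are IAO charges and the bond orders are of Wiberg's kind, in the IAO basis.

Keep an eye on C9 and N6, the two atoms of the dipole that take on new partners, and on C8 and C4, the partners they take. How far apart do these pairs stand on the climb? In the calculation, the point at 25% of the stretch of the path in which the bonds change has an electronic energy at B3LYP-D3(BJ)/def2-SVP in the gas phase of 17.8 kcal/mol above the complex of the two partners, with 2.45 Å for C9-C8 (bond order 0.15), 2.40 Å for N6-C4 (0.14).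

How high is the saddle point itself? It comes out with a barrier of 21.9 kcal/mol in electronic energy above the complex of the two partners at B3LYP-D3(BJ)/def2-SVP in the gas phase. Beside it stands a barrier of 23.5 kcal/mol in electronic energy above the complex of the two partners at ωB97M-V/def2-TZVP//B3LYP-D3(BJ)/def2-SVP in the gas phase.

Where on the stretch does that transition state lie? Here the answer is a plain one: 46% of the stretch of the path in which the bonds change lies before the transition state.

And how far have C9-C8 and N6-C4 moved in bond order by then? The two forming bonds have made 37% of their change in bond order at the transition state, on average: by that measure (under 40% early, over 60% late) it is early; where it lies on the way, in per cent of the stretch, is another measure.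

The path runs in one stage.

A sceptic still wants to see the new bonds on the far side of the saddle point. What lengths do C9-C8 and N6-C4 reach there? On this part of the path, the point at 96% of the stretch of the path in which the bonds change has an electronic energy at B3LYP-D3(BJ)/def2-SVP in the gas phase of 10.3 kcal/mol below the complex of the two partners, with 1.59 Å for C9-C8 (bond order 0.94), 1.63 Å for N6-C4 (0.89).

At 96% of that stretch the path is not yet at its end: the energy there lies 16.2 kcal/mol above the minimum at the product end of the path.

The calculation puts the step at a -26.5 kcal/mol reaction energy in electronic energy between the minima at the two ends of the path at B3LYP-D3(BJ)/def2-SVP in the gas phase.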